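No bond has to be broken in `C[C:4]#[N+:3][N-:5]c1ccccc1.C[C:1]#[C:6]CO>>C[c:4]1[n:3][n:5](-c2ccccc2)[c:6](CO)[c:1]1C`: the bonds to be made are C4-C1 and N5-C6, while C4-N3 and C1-C6 remain as links of changed order. The step drawn here, read from left to right, is a 1,3-dipolar cycloaddition of a nitrile imine to an alkyne.

What does the nitrile imine `C[C:4]#[N+:3][N-:5]c1ccccc1` bring to the step? It brings a chain of three atoms: C4, N3 and N5. C4 carries a methyl group and is joined by a triple bond to N3, which bears the positive formal charge. A single bond joins N3 to N5, which bears the negative formal charge and a phenyl ring. The two ends of the chain are C4 and N5.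

What does the alkyne `C[C:1]#[C:6]CO` bring? It brings two carbons, C1 and C6, joined by a triple bond. C1 carries a methyl group and C6 carries a hydroxymethyl group. Neither of these carbons bears a hydrogen, and the hydroxyl oxygen is no reacting atom as drawn.

Which end meets which? C4-C1 is a new bond and N5-C6 is a new bond, in the same step, so each end of the chain is tied to one alkyne carbon.

What is new in the product? The product `C[c:4]1[n:3][n:5](-c2ccccc2)[c:6](CO)[c:1]1C` holds a new five-membered ring of three carbons and two nitrogens, and no atom in it bears a formal charge as drawn. The methyl groups stand on the neighbouring ring atoms C4 and C1, the phenyl ring stands on N5, the hydroxymethyl group stands on C6, and N3 bears no group. C4-N3 and C1-C6, drawn as triple bonds in the reactants, are ring bonds here.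

Gas phase, electronic energies, barriers from the complex of the two partners; the geometries come from B3LYP-D3(BJ)/def2-SVP. Counted from the separated molecules this step's barrier at B3LYP-D3(BJ)/def2-SVP is negative, -1.9 kcal/mol: the two first bind to a complex 13.2 kcal/mol below them, and the saddle point still lies below where they started; so the barriers here count from that complex. The depth of the complex is no sharp number here: in a double-zeta basis close partners borrow each other's basis functions, and that lowers both the complex and the transition state by a few kcal/mol against the separated molecules.

Between B3LYP-D3(BJ)/def2-SVP and B3LYP-D3(BJ)/def2-TZVP this step's barrier moves by +0.9 kcal/mol: from 11.3 kcal/mol to 12.2 kcal/mol. Eight of ten of the 153 steps of its class computed alike show a move between 0.0 kcal/mol and +1.3 kcal/mol, with a median of +0.8 kcal/mol: this step lies inside that span. For a next step of this class computed alike: add the class's median to the barrier at B3LYP-D3(BJ)/def2-SVP and allow for 0.8 kcal/mol: in eight of ten or more of these steps the sum lay that near the barrier at B3LYP-D3(BJ)/def2-TZVP. On this step itself 11.3 kcal/mol with the median added gives 12.1 kcal/mol, 0.1 kcal/mol from the 12.2 kcal/mol at B3LYP-D3(BJ)/def2-TZVP: within that allowance; without the median added the miss is 0.9 kcal/mol; this step is one of the 153 steps counted.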